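The methylseleno member: `C=C/[CH:5]=[N+:1](\C)[CH2-:4].C[Se][CH:9]=[CH2:2]>>C=C[C@@H:5]1[N:1](C)[CH2:4][CH2:2][C@H:9]1[Se]C`

The methoxy member: `C=C/[CH:5]=[N+:1](\C)[CH2-:4].CO[CH:9]=[CH2:2]>>C=C[C@@H:5]1[N:1](C)[CH2:4][CH2:2][C@H:9]1OC`

Taken from left to right as drawn, the one reaction is a 1,3-dipolar cycloaddition of an azomethine ylide to an alkene and so is the other.

Both members start from the same azomethine ylide, `C=C/[CH:5]=[N+:1](\C)[CH2-:4]`. Its N1 carries a methyl group and the positive charge; N1 is double-bonded to C5, which bears a vinyl group, and single-bonded to C4, the methylene carbon with the negative charge. The partner on the left-hand side is an alkene with a double bond C9-C2, where C2 is the terminal methylene carbon: `C[Se][CH:9]=[CH2:2]` in the methylseleno member, `CO[CH:9]=[CH2:2]` in the methoxy member. On the right-hand side stands one neutral molecule, `C=C[C@@H:5]1[N:1](C)[CH2:4][CH2:2][C@H:9]1[Se]C` for the methylseleno member and `C=C[C@@H:5]1[N:1](C)[CH2:4][CH2:2][C@H:9]1OC` for the methoxy member. Its ring has five atoms: N1, C4, C2, C9 and C5. The right-hand side has two bonds that the left-hand side lacks, C5-C9 and C4-C2. C5-N1 drops to a single bond, and C9-C2 drops to a single bond. The formal charges on N1 and C4 are gone. The one group that is changed is the one on C9: a methylseleno group, joined through selenium, in one member, and a methoxy group, joined through oxygen, in the other. On both sides it stands directly on C9, an atom whose bonds change: on the left at the double bond to C2, on the right at the ring carbon between C5 and C2.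

Reaction energies are ranked with their signs, the more negative being the lower, and not ranked at 1.0 kcal/mol or less apart; reactants and products keep their gas-phase structures, and the solvent model is applied to these in a single-point calculation; the level B3LYP-D3(BJ)/def2-SVP and electronic energy are common to the four reaction energies; either member's reaction energy is a difference between the separate, relaxed molecules of the two sides: right-hand side less left-hand side.

The reaction energies in the gas phase are -60.5 kcal/mol (the methylseleno member) and -57.2 kcal/mol (the methoxy member): the methylseleno member is lower in reaction energy by 3.3 kcal/mol.

Taken in a conductor-like polarizable continuum model of toluene, the reaction energy is -58.5 kcal/mol in the methylseleno member's case and -55.0 kcal/mol in the methoxy member's; the two differ by 3.5 kcal/mol, with the methylseleno member the lower.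

The difference, the methoxy member's reaction energy less the methylseleno member's, is what a formal exchange would cost or give: the methoxy member's reaction forwards together with the methylseleno member's backwards.

On going from the gas phase to the conductor-like model of toluene the reaction energy of the methylseleno member shifts by +2.0 kcal/mol, the one of the methoxy member by +2.2 kcal/mol; the difference between the two changes by 0.2 kcal/mol, from +3.3 kcal/mol to +3.5 kcal/mol.

Within the class (381 counted pairs from 354 reactions), a pair's difference changes by a median of 0.3 kcal/mol, against 2.3 kcal/mol for a reaction energy alone, both as sizes; in eight pairs out of ten the change is 0.5 kcal/mol or less; 298 pairs can be ranked in the gas phase, and in the conductor-like model of toluene the ranking is unchanged in 288, reversed in none and lost, as too close, in 10; that count includes this pair.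

On a further pair from this class, take the difference as it stands in the gas phase and use that value in the conductor-like model of toluene: eight pairs out of ten stay within 0.5 kcal/mol; of the 298 ranked pairs the ranking survives in 288; single reaction energies are shifted at least twice as much, 2.3 kcal/mol against 0.3 kcal/mol in the median; what is measured is the change of medium, not the error of the continuum model.

This pair: a change of 0.2 kcal/mol in the difference, within the 0.5 kcal/mol that covers eight pairs in ten; the ranking is the same both times: the methylseleno member lies lower in the gas phase and in the conductor-like model of toluene.

How often such an estimate holds was counted on some computed cases of the class; for further cases it may hold less often.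

The gas-phase reaction energies are better taken from ωB97M-V/def2-TZVP, which on the same geometries gives -69.6 kcal/mol for the methylseleno member and -65.9 kcal/mol for the methoxy member.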